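Consider what stands on the reacting atoms in `C[C:7]#[N+:6][CH2-:4].C[C:2]#[C:8]c1ccccc1F>>C[C:7]1=[N:6][CH2:4][C:2](C)=[C:8]1c1ccccc1F`. The methylene end C4 carries the formal negative charge and is bonded to N6, which carries the formal positive charge. N6 is triple-bonded to C7, and C7 bears a methyl group. The alkyne `C[C:2]#[C:8]c1ccccc1F` is unsymmetrical as drawn: C2 bears a methyl group, whereas C8 bears a phenyl ring with a fluorine atom ortho to the point of attachment. The chain C4-N6-C7 has two ends and the alkyne has two carbons, and two pairings are possible.

Path 2 forms C7-C8 and C4-C2 and gives `C[C:7]1=[N:6][CH2:4][C:2](C)=[C:8]1c1ccccc1F`. Path 1 forms C7-C2 and C4-C8 and gives `C[C:7]1=[N:6][CH2:4][C:8](c2ccccc2F)=[C:2]1C`. Each drawn product holds a five-membered ring with one nitrogen. In the product of path 2, C7 with its methyl group stands next to C8 with its aryl ring, and C2 with its methyl group stands next to the methylene carbon C4. In the product of path 1, C7 stands next to C2, and C8 with its aryl ring stands next to C4. The triple bond between C2 and C8 is drawn double in both products, and so is that between N6 and C7.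

From these structures the forecaster reasoned that C4 would lead the attack on the alkyne. It reasoned that the charge building up on the alkyne would be best placed on C8 beside the aryl ring. That would favour bonding C4 to C2. Path 1 would instead put the charge on C2 and would attach C4 to the aryl-bearing carbon. The forecaster expected that path 2 would have the lower barrier.

Energies are given in electronic energy at ωB97M-V/def2-TZVP//B3LYP-D3(BJ)/def2-SVP in the gas phase, unless something else is named, and a barrier is counted from the separated molecules. As to the two barriers, the blind forecast that path 2 would have the lower barrier does not hold: the barrier in electronic energy above the separated molecules at ωB97M-V/def2-TZVP//B3LYP-D3(BJ)/def2-SVP in the gas phase on path 2, 8.4 kcal/mol, and that on path 1, 8.9 kcal/mol, are about the same.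

What do the two saddle points look like, bond by bond? Progress along each new bond is stated here in bond order, and bond orders are Wiberg bond orders in the IAO basis, at B3LYP-D3(BJ)/def2-SVP. The lengths of the two new contacts of path 2 come into view at once. C7-C8 at the transition state of path 2, 2.49 Å, and C4-C2, 2.47 Å, are about the same. In bond order, C7-C8 has covered 16% of the way to its product bond order at the transition state of path 2, and C4-C2 has covered 21% of the way to its product bond order.

Path 1 pairs the same atoms the other way. C7-C2 at the transition state of path 1, 2.35 Å, is shorter than C4-C8, 2.60 Å. Here too the bond orders complete the account: C7-C2 has covered 22% of the way to its product bond order at the transition state of path 1, and C4-C8 has covered 16% of the way to its product bond order. The forecaster's guess that C4 would lead the attack does not hold on this path. As for the place of the saddle point along the reaction coordinate, the transition state is early in both paths.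

Now the two paths side by side. In the calculation, the barrier in electronic energy above the separated molecules at ωB97M-V/def2-TZVP//B3LYP-D3(BJ)/def2-SVP in the gas phase of path 1 and that of path 2 lie 0.5 kcal/mol apart, which counts as about the same. Path 2 and path 1 lie too close to name a winner.

The two products are isomers, with the methyl group and the aryl ring exchanged on the ring. For the overall change, the reaction energy in electronic energy between the separate, relaxed molecules of the two sides at ωB97M-V/def2-TZVP//B3LYP-D3(BJ)/def2-SVP in the gas phase on path 2, -95.9 kcal/mol, and that on path 1, -95.4 kcal/mol, are about the same. At the level of the geometries, the barrier in electronic energy above the separated molecules at B3LYP-D3(BJ)/def2-SVP in the gas phase on path 2, 5.2 kcal/mol, and that on path 1, 5.5 kcal/mol, are about the same.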